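Notes to self on the path of this ring closure, starting at the reactant end, where every bond still stands as drawn. The reactant is `[H]/[N:3]=[C:1](\C)C/[N:4]=[CH:6]\O`. It is an open chain. C1 carries a methyl group, a double bond to N3 (which holds a hydrogen) and a methylene group. That methylene group links on to N4, and N4 is double-bonded to C6, the carbon with the hydroxyl group.

The product is `C[C:1]12C[N:4]1[CH:6](O)[NH:3]2`, a bicycle. Reading the two drawings against each other: C1-N4 forms, and with the methylene carbon already bridging C1 and N4 this closes a three-membered ring. C6-N3 forms as well, which closes a four-membered ring made of C1, N4, C6 and N3. The two double bonds pay for this. C1-N3 drops to a single bond, and C6-N4 drops to a single bond. N3 keeps its hydrogen and C6 keeps its hydroxyl group, so no atom migrates. The four reacting atoms make up a ring of four at the transition state.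

Questions to carry along the path. Do the two new bonds grow side by side or one after the other? Where on the path does the transition state lie? How high is the top?

Conventions, so that I do not have to look them up again: the bond orders are of Wiberg's kind, in the IAO basis and the charges are IAO charges. For the energies, the level is B3LYP-D3(BJ)/def2-SVP in the gas phase and the energies are given in electronic energy, unless something else is named; a barrier is counted from the minimum at the reactant end of the path.

Now walk the path. The thing to watch at the middle of the stretch is the pair of closing contacts, one at each end of the four-atom ring: at 50% of the stretch of the path in which the bonds change the electronic energy at B3LYP-D3(BJ)/def2-SVP in the gas phase is 59.9 kcal/mol above the minimum at the reactant end of the path, with C1-N4 at 2.22 Å (bond order 0.16), C6-N3 at 1.61 Å (0.72).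

That raises the sequence question directly. As for the sequence, along the path C1-N4 lags behind C6-N3. In terms of progress marks, C6-N3 reaches half of its change at 33% of the stretch of the path in which the bonds change, whereas C1-N4 reaches half of its change at 70% of that stretch.

Next, the location of the top. In the calculation the transition state lies at 65% of that stretch, and judged by how far the bond changes have come, the transition state is late.

And its height? The climb comes out as a 61.6 kcal/mol barrier in electronic energy above the minimum at the reactant end of the path at B3LYP-D3(BJ)/def2-SVP in the gas phase. Single points on the same geometries yield a 58.4 kcal/mol barrier in electronic energy above the minimum at the reactant end of the path at ωB97M-V/def2-TZVP//B3LYP-D3(BJ)/def2-SVP in the gas phase.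

What remains is the far end of the stretch. There the look goes to the three-membered ring contact C1-N4 and to the energy beside it: at 100% of the stretch of the path in which the bonds change the electronic energy at B3LYP-D3(BJ)/def2-SVP in the gas phase is 48.2 kcal/mol above the minimum at the reactant end of the path, with C1-N4 at 1.63 Å (bond order 0.84), C6-N3 at 1.48 Å (0.95).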